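The forecaster had the drawing, the bonds that change, the level and the medium, and it had no number from the calculation. The drawing deserves the reading a chemist gives any substrate before making it: `Cl[C:9](/[CH:3]=[CH:7]/COC[CH:2]=[CH2:1])=[CH2:6]>>Cl[C:9]1=[CH:3][C@@H:7]2COC[C@H:2]2[CH2:1][CH2:6]1`. The step drawn here, read from left to right, is an intramolecular Diels-Alder reaction.

Start at the chlorine, which stands on C9. C9 carries the methylene end C6 and sits in a chain of four carbons running C6, C9, C3, C7, drawn with double bonds at C9-C6 and C7-C3. From C7 a short chain of a methylene, an oxygen and a second methylene leads to C2, and C2 is double-bonded to the terminal carbon C1. Two bonds form: C7-C2 and C6-C1. In the same step C3-C9 rises to a double bond, C7-C3 drops to a single bond, C9-C6 drops to a single bond and C2-C1 drops to a single bond. The product is a five-membered ring holding the oxygen, fused to a six-membered carbon ring that keeps the chlorine on its double bond. The path followed here is the trans one.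

From there the forecaster reasoned toward a barrier. The forecaster judged both partners electronically ordinary. It thought the chlorine on C9 would be only a mild perturbation. It reasoned that the tether should ease the barrier by holding the partners close, but that bringing so short a chain into the trans mode should add to it. Next came the lengths. The forecaster reasoned that C7-C2 should be the more advanced bond because its carbons were already connected through the short chain. It expected the bond between the two free ends to lag. It judged that neither bond would be close to its final length. It pictured a central transition state between reactant and product.

The calculation takes over from here. Unless something else is named, barriers are counted from the minimum at the reactant end of the path and given in enthalpy, in the gas phase, at ωB97M-V/def2-TZVP//B3LYP-D3(BJ)/def2-SVP. For the step overall, the calculation comes out with a reaction energy of -39.4 kcal/mol between the minima at the two ends of the path, in enthalpy at ωB97M-V/def2-TZVP//B3LYP-D3(BJ)/def2-SVP in the gas phase. What about the surroundings? Going from the gas phase to the SMD (solvation model based on density) continuum model of acetonitrile at B3LYP-D3(BJ)/def2-SVP, in electronic energy, moves the barrier, counted from the reactant at its lowest located minimum, by 0.8 kcal/mol: the two values count as about the same. How high is the climb itself? The barrier in enthalpy above the minimum at the reactant end of the path in the gas phase, always with the saddle point and the minima on both sides as optimised at B3LYP-D3(BJ)/def2-SVP, comes to 17.5 kcal/mol at B3LYP-D3(BJ)/def2-SVP, 20.7 kcal/mol at M06-2X/6-311+G(d,p), 21.5 kcal/mol at M06-2X/def2-TZVP, 21.3 kcal/mol at ωB97X-D/def2-SVP and 22.3 kcal/mol at ωB97M-V/def2-TZVP. On the height of the climb, the blind forecast of 25.0 kcal/mol for the barrier in enthalpy above the minimum at the reactant end of the path at ωB97M-V/def2-TZVP//B3LYP-D3(BJ)/def2-SVP in the gas phase proved 2.7 kcal/mol too high.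

The saddle point has a single imaginary frequency of 465i cm-1, and the path has a single stage. Along the path C6-C1 and C7-C2 change together. In the imaginary mode itself, of the stretching of the two forming bonds in the imaginary mode, C7-C2 makes up 43%.

The optimised saddle point has C7-C2 at 2.19 Å at the transition state, against C7-C2 at 1.53 Å at the product end of the path. The blind forecast of 2.15 Å for C7-C2 at the transition state proved 0.04 Å too short, which counts as a hit. Turning to the two terminal carbons, the structure shows C6-C1 at 2.31 Å, against C6-C1 at 1.54 Å at the product end of the path. The blind forecast of 2.35 Å for C6-C1 at the transition state proved 0.04 Å too long, which counts as a hit. C7-C2 at the transition state, 2.19 Å, is shorter than C6-C1, 2.31 Å.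

Bond orders give a second measure of the same structure. By bond order is meant the Wiberg bond order in the IAO basis, by charge the IAO charge, at B3LYP-D3(BJ)/def2-SVP. The bond order of C7-C2 at the transition state, 0.33, and that of C6-C1, 0.35, are about the same. In the four-carbon chain the calculation has a bond order of 1.34 for C3-C9 at the transition state, a bond order of 1.49 for C7-C3 and a bond order of 1.51 for C9-C6. The vinyl end shows a bond order of 1.53 for C2-C1.

How far have the new bonds come? C7-C2 has covered 34% of the way to its product bond order, and C6-C1 has covered 35% of the way to its product bond order. C6-C1 and C7-C2 are about equally far along at the transition state. The two forming bonds have made 35% of their change in bond order on average at the transition state. The blind forecast that the transition state would be central does not hold: this is an early transition state.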